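In the reaction `CCC(=O)[C@@H:6]([CH:7]=[CH2:8])[O:3][C:5]#[N:9]>>CCC(=O)/[CH:6]=[CH:7]\[CH2:8][N:9]=[C:5]=[O:3]`, the carbon C6 of the starting material carries four different substituents: a hydrogen, the carbonyl carbon of an ethyl ketone, the vinyl group made of C7 and C8, and the oxygen O3. The step drawn here, read from left to right, is a [3,3]-sigmatropic rearrangement of an allylic cyanate or thiocyanate to an isocyanate or isothiocyanate.

The starting material `[CH2:8]=[CH:7][C@@H:6]([O:3][C:5]#[N:9])C(=O)CC` is a secondary allylic cyanate with a single stereocentre at C6. O3 links C6 to the cyano group, whose carbon is C5 and whose nitrogen is N9. C5 bears nothing else: it has O3 on one side and a triple bond to N9 on the other. N9 is the chain end, bonded to C5 alone. At the other end of the allyl unit, C8 is a terminal methylene with two hydrogens and a double bond to C7, and C7 bears one hydrogen. The ethyl ketone takes no part in the bond changes: its carbonyl carbon stays on C6 from start to finish.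

One bond breaks and one forms. O3-C6 breaks, and N9-C8 forms, a new bond from the cyano nitrogen to the terminal carbon of the allyl unit. Four bonds change order as drawn: C5-O3 rises to a double bond, N9-C5 drops from a triple to a double bond, C6-C7 rises to a double bond, and C7-C8 drops to a single bond. At the saddle point the reacting atoms O3, C5, N9, C8, C7 and C6 form a ring of six atoms, with the ketone's carbonyl group s-cis to the forming C6-C7 double bond.

The product `CCC(=O)/[CH:6]=[CH:7]\[CH2:8][N:9]=[C:5]=[O:3]` is new in two places: the methylene C8 now bears an isocyanate group, and C6 is now an alkene carbon bearing the ketone, on a double bond drawn cis.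

Counted from the reactant at its lowest located minimum; in this class one molecule passes through the saddle point; all at B3LYP-D3(BJ)/def2-SVP in the gas phase, the geometries and harmonic frequencies too. Vibrations keep half a quantum each even at absolute zero: the zero-point energy; its change on the way to the saddle point goes into the barrier. A correction of -0.7 kcal/mol leads from 13.2 kcal/mol in electronic energy to 12.5 kcal/mol with zero-point energy. Over 168 counted reactions of the class: a median of -0.9 kcal/mol, -1.4 kcal/mol to -0.6 kcal/mol for four in five. Among these reactions a correction of -0.9 kcal/mol brought the electronic barrier to the one with zero-point energy, within a margin of 0.5 kcal/mol, in at least four cases in five. For this reaction the median correction gives 12.3 kcal/mol, the computed barrier 12.5 kcal/mol: a gap of 0.2 kcal/mol, inside the margin.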